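Trust nothing that is not drawn. In `CC(=O)/[CH:2]=[N+:6](\C)[CH2-:5]`, C2 carries an acetyl group and a double bond to N6, N6 carries a methyl group and the formal positive charge, and C5 is a methylene end with the formal negative charge. Both C2 and C5 are bonded to N6. In `C/[CH:8]=[CH:4]/CC#N`, C8 carries a methyl group, C4 carries a cyanomethyl group, and the double bond joins C4 to C8.

The whole step is drawn as `CC(=O)/[CH:2]=[N+:6](\C)[CH2-:5].C/[CH:8]=[CH:4]/CC#N>>CC(=O)[C@@H:2]1[N:6](C)[CH2:5][C@H:8](C)[C@H:4]1CC#N`. As drawn, from left to right, this step is a 1,3-dipolar cycloaddition of an azomethine ylide to an alkene.

Two new bonds are drawn, C2-C4 and C5-C8, and C2-N6 and C4-C8 each drop to a single bond. The drawn product holds a ring of five atoms. Count its members by hand: C2, N6, C5, C8 and C4. C2 and C4, with the acetyl and cyanomethyl groups, become ring neighbours, and so do C5 and C8.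

The path runs in one stage. The transition state on this path is endo, with the acetyl carbonyl group s-cis to the C2-N6 double bond. Neither the drawing nor the name of the class says how high the path climbs or where the atoms stand along it; only the calculation can say that. Throughout, energies are given in electronic energy at B3LYP-D3(BJ)/def2-SVP in the gas phase and a barrier is counted from the complex of the two partners, unless something else is named. Here bond orders are Wiberg bond orders in the IAO basis.

Take the atom pairs C2 with C4 and C5 with C8: how far apart do they stand at a point on the climb, what order do they carry, and what energy goes with it? Once 26% of the stretch of the path in which the bonds change lies behind, the electronic energy at B3LYP-D3(BJ)/def2-SVP in the gas phase has come to 6.5 kcal/mol above the complex of the two partners; C2-C4 measures 2.65 Å (bond order 0.12), C5-C8 measures 2.47 Å (0.16).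

Where, then, does the transition state lie? 42% of the stretch of the path in which the bonds change lies before the transition state.

How high does it stand? The calculation gives a barrier that comes to 8.7 kcal/mol above the complex of the two partners, in electronic energy at B3LYP-D3(BJ)/def2-SVP in the gas phase. Beside it stands a barrier that comes to 11.8 kcal/mol above the complex of the two partners, in electronic energy at ωB97M-V/def2-TZVP//B3LYP-D3(BJ)/def2-SVP in the gas phase.

How far have the two forming bonds come at that transition state? At the transition state the two forming bonds stand, on average, at 32% of their change in bond order; under 40% counts as early and over 60% as late, so it is early; the per cent of the stretch measures something else, the place on the way.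

What do C2-C4 and C5-C8 measure beyond the saddle point, and where does the energy stand there? Once 98% of the stretch of the path in which the bonds change lies behind, the electronic energy at B3LYP-D3(BJ)/def2-SVP in the gas phase has come to 25.7 kcal/mol below the complex of the two partners; C2-C4 measures 1.79 Å (bond order 0.84), C5-C8 measures 1.57 Å (0.96).

The point at 98% of that stretch is not the path's end: its energy stands 9.6 kcal/mol above the minimum at the product end of the path. The step carries a reaction energy that comes to -35.3 kcal/mol between the minima at the two ends of the path, in electronic energy at B3LYP-D3(BJ)/def2-SVP in the gas phase. For steps of this kind the more reliable ωB97M-V/def2-TZVP puts the reaction energy about 9 kcal/mol lower than B3LYP-D3(BJ)/def2-SVP does, which would make it about -44 kcal/mol for this step.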